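The reactant `CN1[CH2:5][CH:9]=[C:8](C(F)F)[CH2:7]1` is a five-membered ring with one nitrogen. A methyl group sits on that nitrogen, and the ring atoms on either side of it, C5 and C7, are both methylene carbons. Each of them carries a hydrogen that takes part in the reaction: H5 on C5 and H7 on C7. C5 is bonded onward to C9, C7 is bonded onward to C8, and C9 and C8 share the one double bond of the ring. C9 bears a single hydrogen, and C8 bears the difluoromethyl group, which puts that group on the ring atom next to C7. The products are `Cn1[cH:5][cH:9][c:8](C(F)F)[cH:7]1`, which keeps the methyl and difluoromethyl groups, and dihydrogen, `[H][H]`. The bond changes can be read from this drawing. H5-H7 forms, while H5-C5 breaks and C7-H7 breaks. C5-C9 rises to a double bond, C8-C7 rises to a double bond, and C9-C8 drops to a single bond. The ring thus goes from one double bond to two, and the two hydrogens leave as one molecule.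

The step drawn here, read from left to right, is a loss of dihydrogen from a five-membered ring (a 1,4-elimination across the ring).

One would expect from these structures a single transition state with no intermediate. The forecaster expected the bonds to change in one stage. The forecaster reasoned that H5 and H7 would have to be pushed close together while both were still partly bound to carbon. That squeeze should cost energy. The forecaster also reasoned that the gain of an electron sextet in the ring should lower the barrier. It thought that the nitrogen lone pair would help by donating into the ring. It mistakenly took the difluoromethyl group on C8 to be remote from the breaking bonds, though C8 is bonded directly to C7, and judged that the group should have a minor effect on the barrier. The forecaster inferred a value for the barrier from these effects. The forecaster reasoned that stretching of the carbon-hydrogen bonds would begin first and that the hydrogen-hydrogen distance would close only near and after the saddle. It concluded that H5-C5 would change before H5-H7. The forecaster judged that the climb and the strong pull toward the product ring should balance, and it concluded that the transition state should be central.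

The path can now be followed from the reactant end, with energies and bond orders taking over. Unless something else is named, an energy here is an electronic energy at B3LYP-D3(BJ)/def2-SVP in the gas phase, and a barrier is counted from the minimum at the reactant end of the path. The charges are IAO charges and the bond orders are of Wiberg's kind, in the IAO basis.

The atoms to watch on the climb are H5 and H7, each standing between its carbon and the other hydrogen. At 26% of the stretch of the path in which the bonds change the electronic energy at B3LYP-D3(BJ)/def2-SVP in the gas phase is 43.0 kcal/mol above the minimum at the reactant end of the path, with H5-H7 at 1.28 Å (bond order 0.24), H5-C5 at 1.42 Å (0.62), C7-H7 at 1.39 Å (0.64).

Where does the transition state lie on this stretch? The transition state comes at 36% of the stretch of the path in which the bonds change. The blind forecast that the transition state would be central holds: judged by how far the bond changes have come, the transition state is central.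

How high does the path stand at that point? The calculation finds a barrier of 46.0 kcal/mol in electronic energy above the minimum at the reactant end of the path at B3LYP-D3(BJ)/def2-SVP in the gas phase. Beside it stands a barrier of 48.3 kcal/mol in electronic energy above the minimum at the reactant end of the path at ωB97M-V/def2-TZVP//B3LYP-D3(BJ)/def2-SVP in the gas phase. On the height of the climb, the blind forecast of 40.0 kcal/mol for the barrier in electronic energy above the minimum at the reactant end of the path at B3LYP-D3(BJ)/def2-SVP in the gas phase was 6.0 kcal/mol too low.

Do the bonds change together or one after the other? Along the path H5-C5 and C7-H7 change together. H5-C5 and C7-H7 are about equally far along at the transition state. H5-C5 reaches half of its change at 36% of the stretch of the path in which the bonds change, and C7-H7 reaches half of its change at 37% of that stretch. For the new bond between the hydrogens, H5-H7 reaches half of its change at 41% of that stretch. As to the sequence, the blind forecast that H5-C5 would change before H5-H7 along the path stays open: the calculation does not settle it. The forecast that the path would run in one stage holds: along the path the bonds change in one stage.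

What remains is the far side of the saddle point. There the same three bonds can be read once more. At 98% of the stretch of the path in which the bonds change the electronic energy at B3LYP-D3(BJ)/def2-SVP in the gas phase is 14.7 kcal/mol above the minimum at the reactant end of the path, with H5-H7 at 0.77 Å (bond order 0.93), H5-C5 at 2.15 Å (0.04), C7-H7 at 2.13 Å (0.04). At 98% of that stretch the path is not yet at its end: the energy there lies 12.6 kcal/mol above the minimum at the product end of the path. The step carries a 2.1 kcal/mol reaction energy in electronic energy between the minima at the two ends of the path at B3LYP-D3(BJ)/def2-SVP in the gas phase.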